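`C=[C:3](C)[C:1](=O)[CH2:8][CH:4]=O`

Both reactants share one skeleton. An isopropenyl carbon, C3, is bonded to a ketone carbon, C1; C1 is bonded to a methylene carbon, C8; and C8 is bonded to a second carbonyl carbon, C4. The hydrogen member is `C=[C:3](C)[C:1](=O)[CH2:8][CH:4]=O`, where C4 bears a hydrogen. The hydroxy member is `C=[C:3](C)[C:1](=O)[CH2:8][C:4](=O)O`, where C4 bears a hydroxy group. Nothing else differs. The labelled reaction of the hydrogen member is `C=[C:3](C)[C:1](=O)[CH2:8][CH:4]=O>>O=[C:1]=[CH2:8].C=[C:3](C)[CH:4]=O`.

Comparing reactant and products, C3-C4 forms, C8-C4 breaks and C1-C3 breaks. C1 and C8 appear in the product `C=C=O`, and the isopropenyl group sits on C4 in the second product, `C=[C:3](C)[CH:4]=O` or `C=[C:3](C)[C:4](=O)O`. The four labelled carbons make up the ring of four atoms at the transition state. The varied group stands directly on C4, an atom that takes part in one forming and one breaking bond.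

The forecaster reasoned that the carbon bearing hydrogen would be the stronger electrophile and would accept the incoming C3 readily. It reasoned that the hydroxy oxygen would donate into its carbonyl group and would stabilise the reactant. The forecaster thought that this donation would help the reactant more than the transition state. It therefore expected the hydrogen member to have the lower barrier, and it expected a moderate gap, since both groups were thought to be small and the effect electronic.

For the energies, the level is B3LYP-D3/TZVP in the gas phase and the energies are given in electronic energy, unless something else is named; a barrier is counted from the reactant as the data set optimised it on its own. The energies are the RGD1 data set's own, at B3LYP-D3/TZVP; the set assigned each saddle point to its reaction with a trained classifier and reports no path followed from any of them at a DFT level; bond orders and charges are ours, at B3LYP-D3(BJ)/def2-SVP on the data set's geometries. On which member comes out below: the blind forecast that the hydrogen member would have the lower barrier holds: the barrier in electronic energy at B3LYP-D3/TZVP in the gas phase (above the reactant as the data set optimised it on its own) for the hydrogen member, 74.9 kcal/mol, is lower than that for the hydroxy member, 84.7 kcal/mol. As to the size of the difference, the blind forecast of 3.0 kcal/mol for the gap by which the hydrogen member would lie below the other, both barriers taken in electronic energy at B3LYP-D3/TZVP in the gas phase (above the reactant as the data set optimised it on its own), came out 6.8 kcal/mol too small. Stated from one member to the other, the barrier in electronic energy at B3LYP-D3/TZVP in the gas phase (above the reactant as the data set optimised it on its own) of the hydroxy member lies 9.8 kcal/mol above that of the hydrogen member.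

Now the two transition states, side by side. For what follows, by bond order is meant the Wiberg bond order in the IAO basis, by charge the IAO charge, at B3LYP-D3(BJ)/def2-SVP on the data set's geometries. The group stands on C4. The bonds to ask about next are the two at that atom. In the hydrogen member, C3-C4 is further along than C8-C4 at the transition state of the hydrogen member. In the hydroxy member, at the transition state of the hydroxy member, C8-C4 is less advanced than C4-C3. Then the bond between the isopropenyl carbon and the ketone carbon: at the transition state of the hydrogen member, C1-C3 and C3-C4 are about equally far along, and C1-C3 and C4-C3 are about equally far along at the transition state of the hydroxy member. On the position of the saddle point, the transition state is central in both members. On how evenly the bonds change, the synchronicity at the transition state of the hydrogen member, 0.83, is larger than that at the transition state of the hydroxy member, 0.71. Several further quantities are shared: the two members are about the same in the mean share of their change in bond order that the three forming and breaking bonds have made and the charge on C3, all at the transition state.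

The charges on the other ring atoms come next. At the substituted carbon, the charge on C4 at the transition state of the hydroxy member, 0.47 e, is more positive than that at the transition state of the hydrogen member, 0.22 e. At the methylene carbon, the charge on C8 at the transition state of the hydrogen member, -0.38 e, is more negative than that at the transition state of the hydroxy member, -0.34 e. At the ketone carbon, the charge on C1 at the transition state of the hydroxy member, 0.50 e, is more positive than that at the transition state of the hydrogen member, 0.46 e. For the two product sides, the reaction energy in electronic energy at B3LYP-D3/TZVP in the gas phase (between the molecules of the two sides, each as the data set optimised it on its own) for the hydroxy member, 22.4 kcal/mol, is higher than that for the hydrogen member, 19.1 kcal/mol.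

Which charge at the transition state goes with the barrier in this pair?

In this pair the lower barrier in electronic energy at B3LYP-D3/TZVP in the gas phase goes with the less positive charge on C1 at the transition state.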